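`O=[C:9]([CH:8]=[N+:5]=[N-:2])[CH2:3]c1cccnc1`

One bond has to be made: C3-C8 forms. Two bonds have to be broken: C3-C9 breaks, and C8-N5 breaks. The labelled reaction carries all three: `O=[C:9]([CH:8]=[N+:5]=[N-:2])[CH2:3]c1cccnc1>>[N:2]#[N:5].O=[C:9]=[CH:8][CH2:3]c1cccnc1`. As drawn, from left to right, this step is a Wolff rearrangement. The reactant `[N-:2]=[N+:5]=[CH:8][C:9](=O)[CH2:3]c1cccnc1` is a diazo ketone with a chain of three carbon atoms, drawn in the sequence C3, C9, C8. C9 is the carbonyl carbon: it bears the oxygen atom and is bonded to C3 on one side and to C8 on the other. C8 is the diazo carbon; it bears one hydrogen atom and is joined to N5, and N5 is joined to the terminal N2. As drawn, N5 carries a positive formal charge and N2 a negative one. C3 is a methylene carbon, and its other substituent is a pyridine ring, a six-membered ring with one nitrogen atom. The ring carbon bonded to C3 is separated from the ring nitrogen by one ring carbon. The groups at the reacting atoms are the oxygen atom on C9, the hydrogen atom and the diazo nitrogen atoms on C8, and the two hydrogen atoms and the pyridine ring on C3. Two products stand on the right. `[N:2]#[N:5]` is dinitrogen, made of N2 and N5: the C8-N5 bond breaks, and N5-N2 rises to a triple bond. `O=[C:9]=[CH:8][CH2:3]c1cccnc1` is a ketene. In it, C9 is bonded to the oxygen atom and to C8 alone, and C9-C8 rises to a double bond. C3-C9 breaks and C3-C8 forms, which carries the methylene carbon with its pyridine ring from C9 over to C8. The chain now runs C3, C8, C9, with C8 as its middle atom, and C8 bears its one hydrogen atom on both sides of the arrow. The pyridine ring is drawn alike on both sides, and the methylene carbon keeps both its hydrogen atoms. One bond forms and two break, while C9-C8 and N5-N2 change their order. All five bond changes belong to the same step. At B3LYP-D3(BJ)/def2-SVP in the gas phase: electronic energies, counted from the minimum at the reactant end of the path; a bond's progress is the share made of its change in Wiberg bond order between the path's two ends. The barrier comes to 43.4 kcal/mol, the reaction energy to -22.7 kcal/mol. The saddle point in numbers: C3-C8 2.23 Å (bond order 0.17), C3-C9 1.62 Å (bond order 0.77) and C8-N5 2.16 Å (bond order 0.23). The 90 steps of its class, computed alike, have a median of 40% for how far the three forming and breaking bonds have come at the saddle point, and eight of ten lie between 39% and 41%; here it is 40% on the mean: this step lies at that median. Cut in two at their median reaction energy, -23.2 kcal/mol, these steps stand so: the more downhill half has its saddle points at a median of 40%, the other half at 40%: within a point of each other: in this class the two halves do not part; this step is of the less downhill half. Beside two other classes computed alike, from the most downhill on, each with its median reaction energy and the median of how far the bonds have come at its saddle points: 273 steps of the kind a 1,3-dipolar cycloaddition of a nitrile imine to an alkene: -56.0 kcal/mol, 23%; this step's own class, 90 steps: -23.2 kcal/mol, 40%; 158 steps of the kind a loss of carbon monoxide from a furan-2,3-dione to an alpha-oxoketene: +18.8 kcal/mol, 69%. Within one point of the median of this step's class: there lie eight of ten or more of its steps, and so much a next step of the class has to allow for. With the geometries unchanged, a better level, ωB97M-V/def2-TZVP, gives this step a barrier of 33.8 kcal/mol. For steps of this kind ωB97M-V/def2-TZVP puts the reaction energy about 10 kcal/mol lower than B3LYP-D3(BJ)/def2-SVP does, which would make it about -33 kcal/mol for this step. At ωB97M-V/def2-TZVP the median reaction energy for this step's class would be about -33 kcal/mol in place of -23.2 kcal/mol.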